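From `C[C:2](C)=[S+:3][O-:9].CC(=O)[C:7]#[CH:6]>>CC(=O)[C:7]1=[CH:6][C:2](C)(C)[S:3][O:9]1`, the bonds to be made are C2-C6 and O9-C7. The step drawn here, read from left to right, is a 1,3-dipolar cycloaddition of a sulfine (a thiocarbonyl oxide) to an alkyne.

The left side holds two molecules. In the sulfine, C2 carries two methyl groups and a double bond to S3; S3 bears a positive formal charge and O9 a negative one. The other molecule is a terminal alkyne: C6 carries a hydrogen and C7 carries an acetyl group.

The right side holds one molecule, a neutral five-membered ring made of C2, S3, O9, C7 and C6. The new carbon-carbon bond joins the carbon with the two methyl groups to the hydrogen-bearing end of the alkyne. The new carbon-oxygen bond puts O9 on the alkyne carbon with the acetyl group.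

On the side of what is broken, the drawing loses no link between two atoms outright. Two multiple bonds each give up one bond instead: C2-S3 drops to a single bond, and C6-C7, triple in the alkyne, is a double bond in the ring. The formal charges on S3 and O9 are gone in the product. C2 ends with four single bonds, two of them to its methyl groups.

Throughout this class two molecules become one; the level is B3LYP-D3(BJ)/def2-SVP in the gas phase, for geometries and harmonic frequencies too; for both reaction energies the reactant side's energy is taken off the product side's: a difference between the separate, relaxed molecules of the two sides. This step's reaction energy is -64.0 kcal/mol in electronic energy and -59.6 kcal/mol with zero-point energy: a correction of +4.4 kcal/mol. Zero-point energy is what vibrations hold even at absolute zero; two molecules end as one, so free motion has turned into further vibrations, and the product side holds more zero-point energy. Over 22,029 computed steps of every class in which two molecules become one (up to 28 non-hydrogen atoms), the corrections centre on a median of +4.5 kcal/mol, with four in five between +3.4 kcal/mol and +5.6 kcal/mol; for a similar step of a class not counted here: add 4.5 kcal/mol to its electronic reaction energy; margin 1.1 kcal/mol. That count is mostly of cycloadditions, though, and a whole class of any kind can lie outside its margin. In this class by itself 679 steps are counted: a median correction of +4.3 kcal/mol, with four in five from +3.8 kcal/mol to +4.8 kcal/mol; this step's own correction lies inside that range. The reaction energy with zero-point energy of a further step of this class is estimated by its electronic reaction energy plus 4.3 kcal/mol, the margin being 0.5 kcal/mol (how far that range reaches from its median); the margins told here describe the correction's spread, not the reaction energy's accuracy. Here the rule by the count of molecules yields -59.5 kcal/mol and the calculation -59.6 kcal/mol: a gap of 0.1 kcal/mol, inside that rule's margin of 1.1 kcal/mol. With the class known, -64.0 kcal/mol plus 4.3 kcal/mol comes to -59.7 kcal/mol, which leaves 0.1 kcal/mol to the computed -59.6 kcal/mol, inside the class's margin of 0.5 kcal/mol; of the two rules neither lands nearer. A basis as small as def2-SVP describes oxidised sulfur poorly. On the same geometries the more reliable ωB97M-V/def2-TZVP gives this step an electronic reaction energy of -51.8 kcal/mol.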